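Exam question: for the step `C[C:3]1=[N:2][CH:7](C)OC[C:6]1=[CH2:9]>>C[C:3]1=[C:6]([CH3:9])CO[C:7](C)=[N:2]1`, how high is the barrier, how long are the two bonds to H7 at the saddle point, and what does that saddle point look like?

A forecaster could see the two structures and the list of bonds that change; it could see no number from the calculation. The structures can be read as follows. The reactant ring holds six atoms: C3, N2, C7, the ring oxygen, a methylene carbon and C6. C7 carries H7 and a methyl group and stands between N2 and the ring oxygen. C3 carries a second methyl group and a double bond to N2. C6 carries the exocyclic methylene carbon C9 by a double bond. In the product the former H7 sits on C9, which has become a methyl carbon. The C9-H7 bond forms and the C7-H7 bond breaks. C7-N2 rises to a double bond and C3-N2 drops to a single bond. C3-C6 rises to a double bond and C9-C6 drops to a single bond. The reacting atoms H7, C7, N2, C3, C6 and C9 make up a ring of six atoms at the transition state.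

The forecaster reasoned that the two heteroatoms on C7 should weaken the C7-H7 bond. It thought that their lone pairs could donate into the electron-poor or radical-like character developing at C7, though for N2 this is probably mistaken, as its in-plane imine lone pair is poorly aligned to do so. The methyl group on C7 was thought to help in a similar way. The forecaster judged that the terminal methylene C9 should accept H7 with no trouble. It assumed that the ring of reacting atoms would have to pucker, and that this would cost some energy. The forecaster concluded that the barrier should lie somewhat under that of a simple open-chain shift of this kind. For the two bonds to H7 the forecaster expected a moderate stretch of C7-H7 and a C9-H7 distance somewhat longer than that. It reasoned that both distances should lie close to the midpoint of the shift, and it concluded that the transition state should be central.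

The energies come next. Unless something else is named, an energy here is an electronic energy at ωB97M-V/def2-TZVP on geometries from B3LYP-D3(BJ)/def2-SVP in the gas phase, and a barrier is counted from the minimum at the reactant end of the path. How high is the barrier? The barrier in electronic energy above the minimum at the reactant end of the path in the gas phase, always with the saddle point and the minima on both sides as optimised at B3LYP-D3(BJ)/def2-SVP, comes to 56.1 kcal/mol at B3LYP-D3(BJ)/def2-SVP, 61.2 kcal/mol at M06-2X/def2-TZVP and 59.7 kcal/mol at ωB97M-V/def2-TZVP. The blind forecast of 31.0 kcal/mol for the barrier in electronic energy above the minimum at the reactant end of the path at ωB97M-V/def2-TZVP//B3LYP-D3(BJ)/def2-SVP in the gas phase came out 28.7 kcal/mol too low. The step as a whole carries a -10.2 kcal/mol reaction energy in electronic energy between the minima at the two ends of the path at ωB97M-V/def2-TZVP//B3LYP-D3(BJ)/def2-SVP in the gas phase.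

Now the bond that H7 leaves. The calculation has a C7-H7 distance of 1.11 Å at the reactant end of the path. Along the path this distance reaches a C7-H7 distance of 1.54 Å at the transition state. The forecast of 1.36 Å for C7-H7 came out 0.18 Å too short.

The bond that H7 makes is the other half of the shift. It arrives at a C9-H7 distance of 1.11 Å at the product end of the path. On the way there the optimised structure has a C9-H7 distance of 1.37 Å at the transition state. The forecast of 1.45 Å for C9-H7 came out 0.08 Å too long, which counts as a hit. Set side by side, C7-H7 at the transition state, 1.54 Å, is longer than C9-H7, 1.37 Å.

What remains is the look of the saddle point, and for that the bond orders are needed. The bond orders are of Wiberg's kind, in the IAO basis and the charges are IAO charges, at B3LYP-D3(BJ)/def2-SVP. The two bonds to H7 show a bond order of 0.52 for C9-H7 at the transition state and a bond order of 0.38 for C7-H7. The three ring bonds on the other side of the array show a bond order of 1.19 for C7-N2, a bond order of 1.69 for C3-N2 and a bond order of 1.11 for C3-C6. The exocyclic bond stands at a bond order of 1.36 for C9-C6. Expressed as progress, C9-H7 stands at 55% of its change in bond order, and C7-H7 stands at 58% of its change in bond order. The two forming and breaking bonds have made 56% of their change in bond order on average. For these two bonds the calculation has a synchronicity of 0.97 at the transition state. At the transition state, C7-H7 and C9-H7 are about equally far along. On the position of the saddle point, the blind forecast that the transition state would be central holds: the saddle point is central.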